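`c1csc([C:1]#[N+:6][O-:5])c1.COC(=O)[C:2](Br)=[CH2:4]`

Two bonds have to be made, C1-C2 and O5-C4, in the reaction `c1csc([C:1]#[N+:6][O-:5])c1.COC(=O)[C:2](Br)=[CH2:4]>>COC(=O)[C@@:2]1(Br)[C:1](c2cccs2)=[N:6][O:5][CH2:4]1`. The step drawn here, read from left to right, is a 1,3-dipolar cycloaddition of a nitrile oxide to an alkene.

The nitrile oxide has the chain C1, N6, O5, with a positive formal charge on N6 and a negative one on O5, and C1 carries a thiophene ring through the ring carbon next to sulfur. The alkene has the double bond C2-C4. C2 bears bromine and the methyl ester group, and C4 is a methylene end. The carbon end of the nitrile oxide, C1, must bond to C2, the carbon with the bromine, and its oxygen end, O5, must bond to C4.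

C2-C4 drops to a single bond. C1-N6 is drawn as a triple bond on the left and as a double bond on the right. O5-N6 is drawn as a single bond on both sides. The drawn product holds a ring of five atoms, C1, N6, O5, C4 and C2, and C2 in it is a stereocentre carrying bromine and the ester group.

With the atoms named, energies and bond orders can come in. Unless the sentence names something else, read every energy as electronic energy at B3LYP-D3(BJ)/def2-SVP in the gas phase and every barrier as measured from the complex of the two partners. The bond orders are of Wiberg's kind, in the IAO basis and the charges are IAO charges. The path has a single stage.

Look at the pairs C1, C2 and O5, C4, the atoms of the two new bonds. For these pairs, 25% of the way along the stretch of the path in which the bonds change, the electronic energy at B3LYP-D3(BJ)/def2-SVP in the gas phase lies 13.0 kcal/mol above the complex of the two partners; C1-C2 measures 2.43 Å (bond order 0.13), O5-C4 measures 2.21 Å (0.20).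

Where does the transition state lie? The transition state comes at 40% of the stretch of the path in which the bonds change. The reacting atoms form a ring of five atoms there. It is s-cis: the oxygen of the carbonyl group on C2 stands on the same side of its bond to C2 as the double bond C2-C4.

How high does the transition state stand? Its height is a barrier of 15.1 kcal/mol at B3LYP-D3(BJ)/def2-SVP in the gas phase, in electronic energy, above the complex of the two partners. Beside that stands a barrier of 16.7 kcal/mol at ωB97M-V/def2-TZVP//B3LYP-D3(BJ)/def2-SVP in the gas phase, in electronic energy, above the complex of the two partners.

How far have the two forming bonds come at the transition state? At the transition state the two forming bonds stand, on average, at 31% of their change in bond order; under 40% counts as early and over 60% as late, so it is early; the per cent of the stretch measures something else, the place on the way.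

How long are C1-C2 and O5-C4 on the far side of the transition state? 99% of the way along the stretch of the path in which the bonds change, the electronic energy at B3LYP-D3(BJ)/def2-SVP in the gas phase lies 22.2 kcal/mol below the complex of the two partners; C1-C2 measures 1.61 Å (bond order 0.91), O5-C4 measures 1.50 Å (0.89). At 99% of that stretch the path is not yet at its end: the energy there lies 8.9 kcal/mol above the minimum at the product end of the path. The step as drawn has a -31.1 kcal/mol reaction energy at B3LYP-D3(BJ)/def2-SVP in the gas phase, in electronic energy, between the minima at the two ends of the path. With the geometries unchanged, a better level, ωB97M-V/def2-TZVP, gives this step a reaction energy of -39.6 kcal/mol.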